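`C/[N:7]=[N:3]/C.O=[N:8][OH:6]`

Four atoms make up the ring in which the bonds change at the saddle point: N7, N3, O6 and N8. Two of them, N7 and N3, are the doubly bonded nitrogen atoms of `C/[N:7]=[N:3]/C`, each carrying a methyl group. The other two, O6 and N8, are the hydroxyl oxygen and the nitrogen of `O=[N:8][OH:6]`.

What has to happen within that ring? O6-N8 breaks, and its two ends are shared out over the nitrogen-nitrogen double bond. N7-N8 forms, which puts the nitroso group on N7. N3-O6 forms, which puts the hydroxyl group on N3. N3-N7 drops to a single bond. The product is `C[N:7]([N:8]=O)[N:3](C)[OH:6]`.

How high is the barrier of this step, and what does that number depend on? A convention comes ahead of any energy: the level is B3LYP-D3(BJ)/def2-SVP in the gas phase and the energies are given in electronic energy, unless something else is named; a barrier is counted from the separated molecules. The saddle point and the minima on both sides were optimised there, and each of the other levels is a single point on those structures.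

What does leaving out the dispersion term do, with the basis set kept? In the calculation, going from B3LYP-D3(BJ)/def2-SVP to B3LYP/def2-SVP//B3LYP-D3(BJ)/def2-SVP, in electronic energy in the gas phase, raises the barrier, counted from the separated molecules, by 4.9 kcal/mol.

What comes of the change to the second of the other levels? Here going from B3LYP-D3(BJ)/def2-SVP to M06-2X/def2-TZVP//B3LYP-D3(BJ)/def2-SVP, in electronic energy in the gas phase, raises the barrier, counted from the separated molecules, by 15.7 kcal/mol.

And the third? For this one, going from B3LYP-D3(BJ)/def2-SVP to ωB97M-V/def2-TZVP//B3LYP-D3(BJ)/def2-SVP, in electronic energy in the gas phase, raises the barrier, counted from the separated molecules, by 13.6 kcal/mol.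

Where do the barriers themselves stand, level by level? The computed values are these: keeping the structures of the saddle point and of the minima on both sides as B3LYP-D3(BJ)/def2-SVP gave them, the barrier in electronic energy above the separated molecules in the gas phase is 41.2 kcal/mol at B3LYP-D3(BJ)/def2-SVP, 46.1 kcal/mol at B3LYP/def2-SVP, 56.8 kcal/mol at M06-2X/def2-TZVP and 54.7 kcal/mol at ωB97M-V/def2-TZVP.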